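Given `c1ccc(O[C:2]([CH:8]=[C:3]=[O:5])=[O:10])cc1.C1CC1[CH:1]=[O:4]>>c1ccc(O[C:2]2=[CH:8][C:3](=[O:5])[O:4][C@@H:1](C3CC3)[O:10]2)cc1`, what happens to the barrier and to the transition state when the group on C1 changes from cyclopropyl to trifluoromethyl?

The molecule `[O:5]=[C:3]=[CH:8][C:2](=[O:10])Oc1ccccc1` carries a phenoxy group and the carbonyl oxygen O10 on C2, and C2 is joined through C8 to the ketene carbon C3, which bears O5. The aldehyde `[O:4]=[CH:1]C1CC1` has C1 double-bonded to O4, with its cyclopropyl group directly on C1; in `[O:4]=[CH:1]C(F)(F)F` a trifluoromethyl group stands on that atom. Two bonds form, O10-C1 and C3-O4, and they close a ring. The product `[O:5]=[C:3]1[CH:8]=[C:2](Oc2ccccc2)[O:10][C@H:1](C2CC2)[O:4]1` holds a six-membered ring. The changed group sits on an atom that gains a bond, one atom away from O4, the other aldehyde atom that gains one.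

The forecaster reasoned that the trifluoromethyl group would pull density from the carbonyl and make C1 a much better acceptor for O10. It reasoned that the cyclopropyl group would deactivate C1 toward attack by O10. The forecaster judged that the lost nucleophilicity at O4 would matter less. The forecaster expected the trifluoromethyl member to have the lower barrier, and it guessed a definite size for the gap.

What follows is electronic energy at ωB97M-V/def2-TZVP on geometries from B3LYP-D3(BJ)/def2-SVP in the gas phase wherever nothing else is named, with each barrier counted from the separated molecules. The blind forecast that the trifluoromethyl member would have the lower barrier does not hold: the barrier in electronic energy above the separated molecules at ωB97M-V/def2-TZVP//B3LYP-D3(BJ)/def2-SVP in the gas phase for the cyclopropyl member, 3.3 kcal/mol, is lower than that for the trifluoromethyl member, 4.5 kcal/mol. As to the size of the gap, the blind forecast of 3.0 kcal/mol for the gap by which the trifluoromethyl member would lie below the other, both barriers taken in electronic energy above the separated molecules at ωB97M-V/def2-TZVP//B3LYP-D3(BJ)/def2-SVP in the gas phase, came out 4.2 kcal/mol too large. In the calculation, the barrier in electronic energy above the separated molecules at ωB97M-V/def2-TZVP//B3LYP-D3(BJ)/def2-SVP in the gas phase of the cyclopropyl member lies 1.2 kcal/mol below that of the trifluoromethyl member.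

Bond orders are Wiberg bond orders in the IAO basis and charges are IAO charges, at B3LYP-D3(BJ)/def2-SVP. Turning to the saddle points, the transition state is early in both members. For the two forming bonds taken as a pair, the mean share of their change in bond order that the two forming bonds have made at the transition state of the trifluoromethyl member, 29%, and that at the transition state of the cyclopropyl member, 32%, are about the same. Taken one at a time, at the transition state of the trifluoromethyl member, O10-C1 and C3-O4 are about equally far along, and C3-O4 is further along than O10-C1 at the transition state of the cyclopropyl member. The synchronicity at the transition state of the trifluoromethyl member, 0.94, is larger than that at the transition state of the cyclopropyl member, 0.52. Where the step ends, the reaction energy in electronic energy between the separate, relaxed molecules of the two sides at ωB97M-V/def2-TZVP//B3LYP-D3(BJ)/def2-SVP in the gas phase for the trifluoromethyl member, -21.7 kcal/mol, is lower than that for the cyclopropyl member, -18.0 kcal/mol.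

Now the charges on the reacting atoms, starting from the carbon that carries the changed group. At that atom, the charge on C1 at the transition state of the cyclopropyl member, 0.31 e, is more positive than that at the transition state of the trifluoromethyl member, 0.25 e. At O10, the other end of that new bond, the charge on O10 at the transition state of the cyclopropyl member, -0.50 e, is more negative than that at the transition state of the trifluoromethyl member, -0.43 e. The aldehyde oxygen O4 is the atom that bonds to C3, and there the charge on O4 at the transition state of the cyclopropyl member, -0.32 e, is more positive than that at the transition state of the trifluoromethyl member, -0.41 e. Which of these charges goes with the barrier in this pair?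

In this pair the lower barrier in electronic energy above the separated molecules at ωB97M-V/def2-TZVP//B3LYP-D3(BJ)/def2-SVP in the gas phase goes with the less negative charge on O4 at the transition state.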